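`O=[C:9]1[CH2:4][CH:5]=[C:1](C(F)(F)F)[C@H:7](c2ccccc2)[O:8]1`

A trifluoromethyl group sits on C1 and a phenyl group on C7, two neighbouring ring carbons, in the step as drawn: `O=[C:9]1[CH2:4][CH:5]=[C:1](C(F)(F)F)[C@H:7](c2ccccc2)[O:8]1>>O=[C:9]=[O:8].FC(F)(F)/[C:1]([CH:5]=[CH2:4])=[CH:7]/c1ccccc1`. As drawn, from left to right, this step is a retro-hetero-Diels-Alder loss of carbon dioxide from a 3,6-dihydro-2-pyranone to a diene.

What is the reactant? It is a six-membered ring of five carbons and one oxygen, closed as a cyclic ester. C9 is the carbonyl carbon: it bears the exocyclic oxygen and is bonded to the ring oxygen O8 and to the methylene carbon C4. C5 stands next to C4, bears one hydrogen and shares the ring's one carbon-carbon double bond with C1. C1 bears no hydrogen. C7 is the stereocentre of the ring, with one hydrogen, the phenyl group and bonds to C1 and O8.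

Which bonds break? Two ring bonds break: C4-C9 and C7-O8. They flank the link between C9 and O8, so this pair of atoms leaves the ring with the exocyclic oxygen on C9.

Which bonds change their order? O8-C9 rises to a double bond. C4-C5 rises to a double bond, and C1-C7 rises to a double bond. C5-C1 drops to a single bond.

What is new in the products? The small molecule is carbon dioxide, with C9 now doubly bonded to both of its oxygens. The other product is an open-chain diene with two new carbon-carbon double bonds: C4 is now a terminal methylene carbon, and C7 bears the phenyl group and one hydrogen in its double bond to C1. C1 keeps the trifluoromethyl group, at an inner position of the diene.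

On geometries from B3LYP-D3(BJ)/def2-SVP throughout: electronic energies in the gas phase, with barriers from the reactant at its lowest located minimum. This step's barrier reads 39.4 kcal/mol at B3LYP/def2-SVP and 39.0 kcal/mol at B3LYP-D3(BJ)/def2-SVP, a move by -0.4 kcal/mol. In its class, 476 steps computed alike, the same change comes to -1.0 kcal/mol in the median and to between -1.7 kcal/mol and -0.1 kcal/mol in eight of ten: this step lies inside that span. Add the class's median to a barrier at B3LYP/def2-SVP: in eight of ten or more of these steps the sum lay within 0.9 kcal/mol of the barrier at B3LYP-D3(BJ)/def2-SVP; on a next step of the class allow for as much. This step's own sum, 38.4 kcal/mol, misses its barrier at B3LYP-D3(BJ)/def2-SVP by 0.6 kcal/mol: within the allowance.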